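`C/[N:9]=[CH:1]/[C:5](C)=[CH:4]\[O:7][SiH:2](C)C>>C[N:9](/[CH:1]=[C:5](/C)[CH:4]=[O:7])[SiH:2](C)C`

`C/[N:9]=[CH:1]/[C:5](C(F)(F)F)=[CH:4]\[O:7][SiH:2](C)C>>C[N:9](/[CH:1]=[C:5](/C(F)(F)F)[CH:4]=[O:7])[SiH:2](C)C`

One class holds both reactions shown: taken from left to right as drawn, either one is a 1,5-shift of a silyl group from oxygen to nitrogen.

Common to the methyl member and the trifluoromethyl member: the labelled chain N9, C1, C5, C4, O7, a methyl group on N9, and Si2 carrying one hydrogen and two methyl groups. Each side of each reaction is one molecule, so nothing is added or lost overall. Left-hand side: an imine at the N9 end of the chain and a silyl enol ether at the O7 end. Right-hand side: an enamine with silicon on nitrogen at the N9 end and an aldehyde at the C4 end.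

Bond changes, the same for both members. N9-Si2 forms. O7-Si2 breaks. C1-C5 rises to a double bond. C4-O7 rises to a double bond. N9-C1 drops to a single bond. C5-C4 drops to a single bond.

The one group that differs is on C5: the methyl group in the methyl member, the trifluoromethyl group in the trifluoromethyl member. It stays on C5 on both sides. That puts it directly on an atom whose bonds change, at the middle of the chain. N9 and O7, the two atoms that exchange silicon, each stand two bonds from C5.

Reaction energies are ranked with their signs, the more negative being the lower, and not ranked at 1.0 kcal/mol or less apart; the four numbers rest on the structures optimised in the gas phase; both reaction energies are defined alike: the difference between the reactant and the product, each at its lowest located minimum, with the left-hand side subtracted; the four reaction energies are electronic energies, computed at B3LYP-D3(BJ)/def2-SVP.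

The reaction energies in the gas phase are 0.9 kcal/mol (the methyl member) and -1.1 kcal/mol (the trifluoromethyl member); the trifluoromethyl member's reaction energy is the lower of the two, by 2.0 kcal/mol.

In a conductor-like polarizable continuum model of acetonitrile the methyl member shows a reaction energy of 1.7 kcal/mol, the trifluoromethyl member one of -3.1 kcal/mol; the two differ by 4.8 kcal/mol, with the trifluoromethyl member the lower.

Subtracting the methyl member's reaction energy from the trifluoromethyl member's gives the energy of a formal exchange: the trifluoromethyl member's reaction forwards, the methyl member's backwards.

Putting the conductor-like model of acetonitrile in place of the gas phase shifts the methyl member's reaction energy by +0.8 kcal/mol and the trifluoromethyl member's by -2.0 kcal/mol: the difference goes from -2.0 kcal/mol to -4.8 kcal/mol, a change of 2.8 kcal/mol.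

In this class, where 32 pairs of 35 reactions are counted, a reaction energy shifts by 1.1 kcal/mol in the median, a difference by 0.7 kcal/mol (sizes only); eight in ten differences change by 1.5 kcal/mol at most; ranking is possible in the gas phase for 20 pairs: in the conductor-like model of acetonitrile the ranking comes out the same in 17, opposite in none, too close to call in 3; this pair was itself counted.

Given a further pair from this class, no correction is applied: the difference in the gas phase is taken over in the conductor-like model of acetonitrile, and eight times out of ten that misses by 1.5 kcal/mol or less; of the 20 ranked pairs the ranking survives in 17; one reaction energy alone shifts by 1.1 kcal/mol in the median, more than the 0.7 kcal/mol of a difference but short of double; agreement between the two settings is counted; the accuracy of the continuum model is a separate matter.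

Carried over unchanged, this pair's difference would be off by 2.8 kcal/mol, outside the 1.5 kcal/mol allowed; the ranking is the same both times: the trifluoromethyl member lies lower in the gas phase and in the conductor-like model of acetonitrile.

How often such an estimate holds was counted on some computed cases of the class; for further cases it may hold less often.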